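`C[N+:6](C)([C@H:8](c1ccccn1)[CH:9]=[CH2:2])[O-:4]>>C[N:6](C)[O:4][CH2:2]/[CH:9]=[CH:8]/c1ccccn1`

`CC(C)[C@H:8]([CH:9]=[CH2:2])[N+:6](C)(C)[O-:4]>>CC(C)/[CH:8]=[CH:9]/[CH2:2][O:4][N:6](C)C`

The two reactions drawn here belong to one class: read from left to right, each is a [2,3]-Meisenheimer rearrangement of an allylic amine oxide.

One group on C8 is the single change between these two molecules: the 2-pyridyl member has a pyridine ring there, joined through the ring carbon next to the ring nitrogen, and the isopropyl member has a carbon bearing two methyl groups. The rest of the two drawings is alike. Each starting material is a tertiary amine oxide: the positively charged N6 carries two methyl groups, the negatively charged O4 and C8. C8 is a stereocentre that holds one hydrogen, the changed group and a vinyl unit, in which C9 is double-bonded to the terminal methylene carbon C2. In both reactions C2-O4 forms and C8-N6 breaks. C2-C9 drops to a single bond and C9-C8 rises to a double bond. So the changed group sits directly on C8, an atom at which a bond breaks. Each product is uncharged. N6 keeps its two methyl groups and O4, O4 is bonded to the methylene carbon C2, and the chain ends in a C9-C8 double bond drawn trans, with the 2-pyridyl ring or the isopropyl group on C8.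

The two barriers have the same kind of zero: the reactant at its lowest located minimum; no structure is optimised anew for either level: the geometries are those of B3LYP-D3(BJ)/def2-SVP; two barriers that lie 1.0 kcal/mol or less apart count as too close to call; every barrier below is an electronic energy in the gas phase.

For the 2-pyridyl member the barrier at M06-2X/def2-TZVP is 12.9 kcal/mol, for the isopropyl member it is 21.3 kcal/mol; the 2-pyridyl member's is the lower by 8.4 kcal/mol.

At ωB97M-V/def2-TZVP one finds a barrier of 13.0 kcal/mol for the 2-pyridyl member and of 20.1 kcal/mol for the isopropyl member: the 2-pyridyl member has the lower barrier, by 7.1 kcal/mol.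

From M06-2X/def2-TZVP to ωB97M-V/def2-TZVP the 2-pyridyl member's barrier moves by +0.1 kcal/mol and the isopropyl member's by -1.2 kcal/mol: the gap (the isopropyl member's barrier less the 2-pyridyl member's) goes from +8.4 kcal/mol to +7.1 kcal/mol and so moves by 1.3 kcal/mol.

With 128 pairs of 81 reactions of this class counted, by size, the median move is 1.5 kcal/mol for a barrier and 0.2 kcal/mol for a gap, and eight gaps of ten move by 1.0 kcal/mol or less; where the gap is called at M06-2X/def2-TZVP, in 80 pairs, the order holds at ωB97M-V/def2-TZVP in 77, turns in none and is too close to call in 3; this pair is among those counted.

Turning to a further pair of the class, take the gap at M06-2X/def2-TZVP as the estimate of the gap at ωB97M-V/def2-TZVP, usually to within 1.0 kcal/mol; against a gap's 0.2 kcal/mol, a barrier's own median move is 1.5 kcal/mol: twice as much or more; what is counted is what the change of level does to a pair's gap, not the error of either level.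

With 1.3 kcal/mol, the move of this pair's gap lies beyond the allowance of 1.0 kcal/mol; the pair's order holds: the 2-pyridyl member has the lower barrier at M06-2X/def2-TZVP and at ωB97M-V/def2-TZVP.

How often such an estimate holds was counted on some computed cases of the class; for further cases it may hold less often.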